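For the step `CO[C:3]1=[CH:5][C@H:10]2[C:2](=O)[O:6][C@@H:11]1[C:4](C)=[C:8]2C(F)(F)F>>CO[c:3]1[cH:5][cH:10][c:8](C(F)(F)F)[c:4](C)[cH:11]1.O=[C:2]=[O:6]`, where on its path does the saddle point lie, and how does that stand among steps of its class?

Two bonds have to be broken, C10-C2 and C11-O6, and the drawing marks none as forming. Both run from a bridgehead carbon into the bridge that holds C2 and O6. The step drawn here, read from left to right, is a retro-Diels-Alder loss of carbon dioxide from the bicyclic adduct of a 2-pyrone and an alkyne.

The reactant `CO[C:3]1=[CH:5][C@H:10]2[C:2](=O)[O:6][C@@H:11]1[C:4](C)=[C:8]2C(F)(F)F` has two bridgehead carbons, C10 and C11, each bearing one hydrogen, and three two-atom bridges join them. One bridge is C5 and C3, linked by a drawn double bond; C3 bears a methoxy group, and C5 bears a hydrogen. The second bridge is C8 and C4, linked by the other drawn carbon-carbon double bond; C8 bears a trifluoromethyl group, and C4 bears a methyl group. The third bridge is C2 and O6: C2 is a carbonyl carbon attached to C10, and O6 is the ring oxygen attached to C11.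

So the neighbours of C10 are C5, C8 and C2, and the trifluoromethyl group stands on a carbon next to this bridgehead. The neighbours of C11 are C3, C4 and O6, and the methoxy and methyl groups stand on the two carbons next to this bridgehead.

With C10-C2 and C11-O6 broken, the third bridge leaves as `O=[C:2]=[O:6]`, and O6-C2 rises to a double bond. The six carbons left behind already form a six-membered ring in the reactant, in the sequence C3, C5, C10, C8, C4, C11, and they stay linked in that sequence as the benzene ring of `CO[c:3]1[cH:5][cH:10][c:8](C(F)(F)F)[c:4](C)[cH:11]1`. In this ring C10-C5, C10-C8, C3-C11 and C11-C4, all drawn single in the reactant, gain double-bond character. C5-C3 and C8-C4, drawn double in the reactant, become bonds of the benzene ring. Each group stays on its carbon: the methoxy group on C3, the methyl group on C4 and the trifluoromethyl group on C8. In the product C4 and C8 are neighbours, and C11, bearing its hydrogen, lies between C3 and C4.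

Energies are electronic, at B3LYP-D3(BJ)/def2-SVP in the gas phase, counted from the minimum at the reactant end of the path; how far a bond has come means the share made of its change in Wiberg bond order between the path's two ends. 19.1 kcal/mol up to the saddle point, -51.5 kcal/mol from end to end of the path. At the saddle point C10-C2 measures 1.75 Å (bond order 0.65) and C11-O6 measures 1.94 Å (bond order 0.45). 40%: so far, on the mean, the two breaking bonds have come at the saddle point; over 372 steps of the class, computed alike, the median is 39%, and the middle eight tenths run from 36% to 41%: this step lies at the upper edge of that span, within a point of its end. Up to a reaction energy of -53.4 kcal/mol, their median, these steps make up the more downhill half, with saddle points at a median of 39%; the other half at 39%: within a point of each other: in this class the two halves do not part; this step is of the less downhill half. The 167 classes computed alike, cut in three by their median reaction energies: in the most downhill third (-107.9 kcal/mol to -35.0 kcal/mol) the classes' saddle points lie at a median of 26%, in the middle third at 39%, in the third at the uphill end (-7.8 kcal/mol to +38.4 kcal/mol) at 51%; this step's class, at -53.4 kcal/mol, is of the first third; for related steps textbooks know this direction, the more downhill the earlier the saddle point, as the Hammond postulate. Of every 100 steps of this step's class 0 have the bond in C10-C2's place further along at the saddle point, 83 the one in C11-O6's place, and in 17 the two are level or no call can be made; in this step C11-O6 is the further along. A next step of this step's class has 3 points to allow for around the class's median: eight of ten or more of its steps keep within that.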